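In `CC(=O)OC[Se:8]C.C[C:5](=[O:7])[O:1][OH:3]>>CC(=O)OC[Se@:8](C)=[O:3].C[C:5]([OH:7])=[O:1]`, Se8-O3 and H3-O7 form while O3-H3 and O3-O1 break.

As drawn, from left to right, this step is an oxidation of a selenide to the selenoxide by a peracid.

Partner A is `C[Se:8]COC(C)=O`, which bears Se8, and partner B is `C[C:5](=[O:7])[O:1][OH:3]`, which bears O1, O3, C5, H3 and O7. Se8 bears a methyl group and a methylene group tied to the ester oxygen. O3 is the outer oxygen of the peroxide link: it holds H3 and is bonded to O1. O1 sits on C5, which also carries O7 and a methyl group. As drawn, O1-C5 rises to a double bond and C5-O7 drops to a single bond. So O3 has to pass from O1 to Se8, and H3 has to pass from O3 to O7.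

Which partner gives electrons to the other? Among the frontier orbitals, the gap from the HOMO of partner A to the LUMO of partner B at B3LYP-D3(BJ)/def2-SVP, 5.6 eV, is smaller than the gap from the HOMO of partner B to the LUMO of partner A at B3LYP-D3(BJ)/def2-SVP, 7.7 eV. Bond orders are Wiberg bond orders in the IAO basis and charges are IAO charges, at B3LYP-D3(BJ)/def2-SVP. Partner A has given up 0.38 e of charge at the transition state, and partner B has taken up 0.38 e of charge at the transition state.

How long are the four bonds at the saddle point? The optimised structure has lengths of 2.31 Å for Se8-O3 and 1.77 Å for H3-O7 and 0.99 Å for O3-H3 and 1.77 Å for O3-O1 at the transition state. The peroxide link began with an O3-O1 distance of 1.43 Å at the reactant end of the path.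

How far has each bond come? Se8-O3 stands at 34% of its change in bond order at the transition state, and O3-O1 stands at 42% of its change in bond order. On the hydrogen's side, H3-O7 stands at 8% of its change in bond order, and O3-H3 stands at 3% of its change in bond order.

In what sequence do the bonds change? Along the path O3-O1 changes before O3-H3, and along the path Se8-O3 changes before H3-O7. As for the hydrogen, along the path H3-O7 and O3-H3 change together. Does the path pass through any intermediate stage? Along the path the bonds change in one stage.

Where does the saddle point lie between the two ends? The saddle point is early, and the four forming and breaking bonds have made 22% of their change in bond order on average at the transition state.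

How high is the climb to reach it? The level is ωB97M-V/def2-TZVP//B3LYP-D3(BJ)/def2-SVP in the gas phase, the energies are given in enthalpy and a barrier is counted from the complex of the two partners, unless something else is named. The calculation gives a 16.7 kcal/mol barrier in enthalpy above the complex of the two partners at ωB97M-V/def2-TZVP//B3LYP-D3(BJ)/def2-SVP in the gas phase.

Where does the step end? Its two ends are separated by a reaction energy of -42.6 kcal/mol in enthalpy between the minima at the two ends of the path at ωB97M-V/def2-TZVP//B3LYP-D3(BJ)/def2-SVP in the gas phase.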